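What happens to the atoms in this step, `[C-:6]#[O+:5].O=[CH:3][NH:4]O>>O=[CH:3][C:6](=[O:5])[NH:4]O`?

Begin with what sits on the reacting atoms as drawn. C3 is a formyl carbon: it bears one hydrogen and a doubly bonded oxygen that has no label. Bonded to it is N4, which bears one hydrogen and a hydroxyl group, so this molecule is a formamide with a hydroxyl group on its nitrogen. The other reactant is carbon monoxide, in which C6 and O5 share a triple bond, C6 carries a formal negative charge and O5 carries a formal positive charge. The bonds that change in this step: a carbon-carbon bond forms, a carbon-nitrogen bond forms, a carbon-nitrogen bond breaks and a carbon-oxygen triple bond becomes a double bond; the members of its class, steps that start from two molecules, drawn from a public data set and recomputed here, share this pattern. For the class it counts which bonds change and which of them share an atom, nothing else in the molecules; no member has more than 10 non-hydrogen atoms.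

Here C6 is bonded to neither C3 nor N4 in the reactants. C6-C3 forms and N4-C6 forms, while N4-C3 breaks. C6-O5 drops to a double bond. At the saddle point C3, N4 and C6 form a three-membered ring, and O5 lies outside that ring. In the product, `O=[CH:3][C:6](=[O:5])[NH:4]O`, C6 is a new carbonyl carbon that bears O5, C3 and N4, and neither C6 nor O5 has a formal charge. C3 now bears its hydrogen, its oxygen and C6, and N4 bears its hydrogen, its hydroxyl group and C6.

Both barriers count from the separated molecules, at B3LYP-D3(BJ)/def2-SVP, with geometries and harmonic frequencies of that level, as ideal gases at 298.15 K and 1 atm each; in this class two molecules meet at the saddle point. The Gibbs free energy of activation is the electronic barrier plus the changes in zero-point energy and thermal enthalpy, plus the entropy term, which is minus the temperature times the change in entropy. This step has an electronic barrier of 56.6 kcal/mol; in free energy it stands at 66.9 kcal/mol: a correction of +10.3 kcal/mol. Two molecules become one unit at the saddle point, so free motion turns into vibration: the entropy term alone comes to +10.7 kcal/mol. 66 of this class's steps give a median correction of +10.5 kcal/mol; their middle four fifths span +9.5 kcal/mol to +11.4 kcal/mol; the step told here lies inside that range. On a further step of the class add 10.5 kcal/mol to the electronic barrier and keep a margin of 1.0 kcal/mol: that held in at least four of five counted steps. For this step the sum is 67.1 kcal/mol, the computed barrier 66.9 kcal/mol: a gap of 0.2 kcal/mol, inside the margin. On the same geometries the more reliable ωB97M-V/def2-TZVP gives this step an electronic barrier of 64.0 kcal/mol.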